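`O=c1o[cH:6][cH:2][cH:3][cH:7]1.C1CC1[CH:5]=[CH2:9]>>O=C1O[C@@H:6]2[CH:2]=[CH:3][C@H:7]1[C@@H:5](C1CC1)[CH2:9]2`

`O=c1o[cH:6][cH:2][cH:3][cH:7]1.CO[CH:5]=[CH2:9]>>CO[C@H:5]1[C@@H:7]2C(=O)O[C@@H:6]([CH:2]=[CH:3]2)[CH2:9]1`

The two reactions shown share their class: either one, taken from left to right as drawn, is a Diels-Alder reaction of a 2-pyrone with an alkene.

Same in both: the left-hand side pairs the pyrone with a monosubstituted alkene, and the right-hand side is one bicyclic molecule. The pyrone ring holds the carbonyl carbon, the ring oxygen, C6, C2, C3 and C7, in that order. The alkene contributes C5 and C9, with C9 as the bare methylene end. New on the right-hand side, in both reactions: C7-C5 and C6-C9, two bonds that the left-hand side lacks. No bond is gone outright. C5-C9 drops to a single bond, C2-C6 and C7-C3 each drop to a single bond, and C3-C2 rises to a double bond. The new bonds close a six-membered carbon ring, and the carbonyl carbon and ring oxygen bridge it.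

The one change is the group on C5. In the cyclopropyl member it is a cyclopropyl ring joined through carbon; in the methoxy member it is a methoxy group joined through oxygen. On both sides of each reaction that group sits directly on C5, an atom whose bonds change: on the left-hand side on an alkene carbon, on the right-hand side on a ring carbon bonded to C7 and C9.

Neither the level nor the medium changes: each number is a reaction energy at B3LYP-D3(BJ)/def2-SVP in the gas phase; either member's reaction energy is a difference between the separate, relaxed molecules of the two sides: right-hand side less left-hand side; lower means further towards the negative; at 1.0 kcal/mol or less apart, two reaction energies are too close to call; the same structures, optimised at B3LYP-D3(BJ)/def2-SVP, are used for both kinds of energy, and the harmonic frequencies come from that level; each free energy is that of ideal gases at 1 atm and 298.15 K; a product that is one molecule has less free motion than the two reactants had, and only the free energy counts that loss of entropy.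

The reaction energies in electronic energy are -25.6 kcal/mol (the cyclopropyl member) and -22.2 kcal/mol (the methoxy member); the difference comes to 3.4 kcal/mol, and the lower value belongs to the cyclopropyl member.

Taken in free energy, the reaction energy is -7.0 kcal/mol in the cyclopropyl member's case and -4.6 kcal/mol in the methoxy member's; the two differ by 2.4 kcal/mol, with the cyclopropyl member the lower.

Subtracting the cyclopropyl member's reaction energy from the methoxy member's gives the energy of a formal exchange: the methoxy member's reaction forwards, the cyclopropyl member's backwards.

The step from electronic energy to free energy changes the reaction energy of the cyclopropyl member by +18.6 kcal/mol and that of the methoxy member by +17.6 kcal/mol; the difference was +3.4 kcal/mol and becomes +2.4 kcal/mol: a change of 1.0 kcal/mol.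

For 178 pairs from 125 reactions of the class, by size, reaction energies shift by 18.7 kcal/mol in the median and differences change by 0.3 kcal/mol; eight in ten differences change by no more than 0.7 kcal/mol; of 124 pairs with a lower member in electronic energy, that member is still the lower in free energy in 109, the other one in none, and the call is too close in 15; this pair was itself counted.

On a further pair from this class, the difference in electronic energy serves as the estimate in free energy, to within 0.7 kcal/mol eight times out of ten; the lower member stays the lower in 109 of 124 pairs that can be ranked; the 0.3 kcal/mol of a difference compares with 18.7 kcal/mol for a reaction energy on its own: at least double; whether the harmonic treatment is right in itself, these counts do not say.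

This pair: a change of 1.0 kcal/mol in the difference, outside the 0.7 kcal/mol that covers eight pairs in ten; and the cyclopropyl member keeps the lower reaction energy from electronic energy to free energy.

How often such an estimate holds was counted on some computed cases of the class; for further cases it may hold less often.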